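In `[CH2:7]=[C:8](C)[C:3](=[CH2:6])F` the chain C7, C8, C3, C6 ends in two methylene carbons: C8, next to C7, carries a methyl group, and C3, next to C6, carries a fluorine. In `[O:2]=[CH:4]C(F)F` the carbonyl carbon C4 carries a difluoromethyl group and a hydrogen, and O2 is bound to C4 alone. Drawn in full, the step is `C[C:8](=[CH2:7])[C:3](F)=[CH2:6].FC(F)[CH:4]=[O:2]>>C[C:8]1=[C:3](F)[CH2:6][C@H:4](C(F)F)[O:2][CH2:7]1`.

The step drawn here, read from left to right, is a hetero-Diels-Alder reaction of a diene with a heterodienophile.

Two bonds form: C6-C4 and C7-O2 are the new bonds, C3-C8 rises to a double bond, and C6-C3, C8-C7 and C4-O2 each drop to a single bond. The product holds a ring of six atoms: O2, C7, C8, C3, C6 and C4. The transition state on this path is endo.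

From these structures the forecaster reasoned that the difluoromethyl group would make C4 strongly electrophilic. It judged the diene to be modestly electron-rich through its methyl group and the fluorine to be roughly neutral overall. Against this, a strong carbonyl pi bond and a poor oxygen terminus should make the addition harder than an all-carbon one. For the reaction energy, the forecaster argued that the new carbon-oxygen bond in place of a strong carbonyl pi bond would release less energy than a carbon-only cycloaddition. It expected a reaction that ran downhill all the same.

Unless something else is named, an energy here is an electronic energy at ωB97M-V/def2-TZVP on geometries from B3LYP-D3(BJ)/def2-SVP in the gas phase and a barrier is counted from the separated molecules. The calculation gives the step a barrier of 19.0 kcal/mol above the separated molecules, in electronic energy at ωB97M-V/def2-TZVP//B3LYP-D3(BJ)/def2-SVP in the gas phase. For the height of the saddle point, the blind forecast of 23.0 kcal/mol for the barrier in electronic energy above the separated molecules at ωB97M-V/def2-TZVP//B3LYP-D3(BJ)/def2-SVP in the gas phase turned out 4.0 kcal/mol too high.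

Zero-point energy is the next term, and with it the step shows a barrier of 20.6 kcal/mol above the separated molecules, in electronic energy with zero-point energy at ωB97M-V/def2-TZVP//B3LYP-D3(BJ)/def2-SVP in the gas phase. Enthalpy yields a barrier of 19.9 kcal/mol above the separated molecules, in enthalpy at ωB97M-V/def2-TZVP//B3LYP-D3(BJ)/def2-SVP in the gas phase.

The next quantity is the one that enters the rate of a step: the difference between the saddle point and the starting state with the thermal and entropy terms included. The harmonic treatment gives a barrier of 33.6 kcal/mol above the separated molecules, in free energy (harmonic, 1 atm) at ωB97M-V/def2-TZVP//B3LYP-D3(BJ)/def2-SVP in the gas phase. A different treatment of the low modes yields a barrier of 34.1 kcal/mol above the separated molecules, in free energy (low modes after Grimme, 1 atm) at ωB97M-V/def2-TZVP//B3LYP-D3(BJ)/def2-SVP in the gas phase. The standard state is the last setting, and here the step has a barrier of 32.2 kcal/mol above the separated molecules, in free energy (low modes after Grimme, 1 M) at ωB97M-V/def2-TZVP//B3LYP-D3(BJ)/def2-SVP in the gas phase. Its harmonic counterpart is a barrier of 31.7 kcal/mol above the separated molecules, in free energy (harmonic, 1 M) at ωB97M-V/def2-TZVP//B3LYP-D3(BJ)/def2-SVP in the gas phase.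

So far every barrier has started from the separated molecules. The two partners also form a complex, the minimum at the reactant end of the path, and from it the step shows a barrier of 20.5 kcal/mol above the complex of the two partners, in electronic energy at ωB97M-V/def2-TZVP//B3LYP-D3(BJ)/def2-SVP in the gas phase. The same zero gives a barrier of 23.5 kcal/mol above the complex of the two partners, in free energy (low modes after Grimme, 1 M) at ωB97M-V/def2-TZVP//B3LYP-D3(BJ)/def2-SVP in the gas phase. Counted from the complex of the two partners the barrier in electronic energy at B3LYP-D3(BJ)/def2-SVP in the gas phase is 3.6 kcal/mol higher than counted from the separated molecules. One caution: in a basis of this size each partner borrows the other's basis functions once the two are close, which lowers the complex and the transition state by a few kcal/mol against the separated molecules (basis-set superposition).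

The path ends with a reaction energy that comes to -31.0 kcal/mol between the minima at the two ends of the path, in electronic energy at ωB97M-V/def2-TZVP//B3LYP-D3(BJ)/def2-SVP in the gas phase. A second level gives a reaction energy that comes to -29.9 kcal/mol between the minima at the two ends of the path, in electronic energy at B3LYP-D3(BJ)/def2-SVP in the gas phase. The two sides have a reaction energy that comes to -34.1 kcal/mol between the separate, relaxed molecules of the two sides, in electronic energy at ωB97M-V/def2-TZVP//B3LYP-D3(BJ)/def2-SVP in the gas phase. The blind forecast of -21.0 kcal/mol for the reaction energy in electronic energy between the separate, relaxed molecules of the two sides at ωB97M-V/def2-TZVP//B3LYP-D3(BJ)/def2-SVP in the gas phase turned out 13.1 kcal/mol too high.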